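Nothing gets taken on trust here, so the drawing comes ahead of any number. In `[CH2:1]=[N+:6]=[N-:9]`, C1 is a methylene end with two hydrogens, N6 is the middle nitrogen with a formal positive charge, and N9 is the terminal nitrogen with a formal negative charge. In `CC[C:7](C(C)(C)C)=[S:3]`, S3 carries nothing but its double bond to C7, and C7 bears an ethyl group and a tert-butyl group. The step as drawn runs `[CH2:1]=[N+:6]=[N-:9].CC[C:7](C(C)(C)C)=[S:3]>>CC[C@:7]1(C(C)(C)C)[N:9]=[N:6][CH2:1][S:3]1`. The step drawn here, read from left to right, is a 1,3-dipolar cycloaddition of a diazo compound to a thiocarbonyl group.

Check the drawing atom by atom. Two bonds are new: C1-S3 forms, and N9-C7 forms. C1-N6 drops to a single bond, and S3-C7 drops to a single bond. The product `CC[C@:7]1(C(C)(C)C)[N:9]=[N:6][CH2:1][S:3]1` holds a ring of five atoms. In it, S3 is bonded to C1 and C7, and the two nitrogens link C7 to C1 by way of N9 and N6. C7 keeps its ethyl and tert-butyl groups.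

A drawing holds no energies and no distances. Terms, then. Here the level is B3LYP-D3(BJ)/def2-SVP in the gas phase, energies are told in electronic energy and a barrier is measured from the complex of the two partners, save where something else is named. The bond orders are of Wiberg's kind, in the IAO basis.

Start with the gaps that must close: how far apart are C1 and S3, and how far apart are N9 and C7? The point at 1% of the stretch of the path in which the bonds change has an electronic energy at B3LYP-D3(BJ)/def2-SVP in the gas phase of 2.6 kcal/mol above the complex of the two partners, with 2.98 Å for C1-S3 (bond order 0.05), 2.73 Å for N9-C7 (0.06).

Where on the way does the transition state lie? The transition state is reached at 44% of the stretch of the path in which the bonds change.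

How high is the climb to it? The calculation puts the climb at a barrier of 9.0 kcal/mol in electronic energy above the complex of the two partners at B3LYP-D3(BJ)/def2-SVP in the gas phase, with a barrier of 10.1 kcal/mol in electronic energy above the complex of the two partners at ωB97M-V/def2-TZVP//B3LYP-D3(BJ)/def2-SVP in the gas phase beside it.

What do C1-S3 and N9-C7 show at that spot? The point at 44% of the stretch of the path in which the bonds change has an electronic energy at B3LYP-D3(BJ)/def2-SVP in the gas phase of 9.0 kcal/mol above the complex of the two partners, with 2.47 Å for C1-S3 (bond order 0.33), 2.27 Å for N9-C7 (0.30).

Early or late, then, and by what measure? Early or late is judged here by the bond orders: on average the two forming bonds have come 31% of their way at the transition state (early under 40%, late over 60%), which makes it early; the place on the way, in per cent of the stretch, is a second measure. Along the path the bonds change in one stage.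

And on the far side of the transition state, how short are C1-S3 and N9-C7? The point at 98% of the stretch of the path in which the bonds change has an electronic energy at B3LYP-D3(BJ)/def2-SVP in the gas phase of 20.5 kcal/mol below the complex of the two partners, with 1.88 Å for C1-S3 (bond order 0.95), 1.60 Å for N9-C7 (0.90). The point at 98% of that stretch is not the path's end: its energy stands 4.6 kcal/mol above the minimum at the product end of the path. The calculation gives a reaction energy of -25.1 kcal/mol in electronic energy between the minima at the two ends of the path at B3LYP-D3(BJ)/def2-SVP in the gas phase. For steps of this kind the more reliable ωB97M-V/def2-TZVP puts the reaction energy about 8 kcal/mol lower than B3LYP-D3(BJ)/def2-SVP does, which would make it about -33 kcal/mol for this step.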